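What happens when this azide meets this alkyne, bond by bond, and how high is the barrier?

The groups at the reacting atoms can be read straight off the drawing: `N#CC[N:5]=[N+:3]=[N-:2].CC[C:6]#[C:4]C(=O)OC>>CC[c:6]1[n:5](CC#N)[n:3][n:2][c:4]1C(=O)OC`. The step drawn here, read from left to right, is a 1,3-dipolar cycloaddition of an azide to an alkyne.

The azide `N#CC[N:5]=[N+:3]=[N-:2]` is a chain of three nitrogens, N5, N3 and N2. N5 carries a methylene group, and that methylene carries a cyano group, so the substituent on the chain is cyanomethyl. N3, in the middle, has a formal positive charge; N2, at the free end, has a formal negative charge and bears no substituent. The alkyne `CC[C:6]#[C:4]C(=O)OC` has its triple bond between C6 and C4. C6 carries an ethyl group. C4 carries a methyl ester group, attached through the carbonyl carbon of the ester. Neither alkyne carbon bears a hydrogen, so both ends of the triple bond are substituted.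

Now the changes. Two new bonds form, each between an end of the azide chain and a carbon of the alkyne: N5-C6 and N2-C4. The labels give the pairing: the nitrogen with the cyanomethyl group meets the carbon with the ethyl group, and the terminal nitrogen meets the carbon with the ester group. Three further bonds stay in place but change their order. N5-N3 and N3-N2 are each drawn double in the azide, and the order of each goes down; C6-C4 is drawn triple, and its order goes down as well. No bond breaks and no atom leaves. What is new in the product `CC[c:6]1[c:4](C(=O)OC)[n:2][n:3][n:5]1CC#N` is a five-membered ring of C6, N5, N3, N2 and C4, closed by the two new bonds, with the ethyl group on C6, the cyanomethyl group on N5 and the ester group on C4.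

B3LYP-D3(BJ)/def2-SVP for energies, geometries and harmonic frequencies alike, ideal gases at 298.15 K and 1 atm each; in this class two molecules meet at the saddle point, and barriers count from the separated molecules. A Gibbs free energy of activation adds to the electronic barrier the changes in zero-point energy, thermal enthalpy and, times minus the temperature, entropy. A correction of +13.3 kcal/mol leads from 12.4 kcal/mol in electronic energy to 25.7 kcal/mol in free energy. The entropy term alone comes to +13.0 kcal/mol: at the saddle point two molecules move as one unit, and free motion has turned into vibration. In the 132 reactions counted for this class the median correction is +12.4 kcal/mol, four in five from +11.5 kcal/mol to +14.1 kcal/mol; here it lies inside that range. Among these reactions a correction of +12.4 kcal/mol brought the electronic barrier to the one in free energy, within a margin of 1.7 kcal/mol, in at least four cases in five. Here: 12.4 kcal/mol plus 12.4 kcal/mol makes 24.8 kcal/mol, against 25.7 kcal/mol computed: 0.9 kcal/mol apart, inside the margin.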